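Bonds to make, bonds to break: what does `F[C:2][Cl:3].CC(=O)c1ccc([SiH:9](C)C)cc1>>CC(=O)c1ccc([Si:9](C)(C)[C@@H:2](F)[Cl:3])cc1` ask of you? It asks for two new bonds, C2-Si9 and C2-H9, and it breaks one, Si9-H9. The step drawn here, read from left to right, is an insertion of a singlet carbene into the Si-H bond of a hydrosilane. Now take the molecules in turn, and begin on the left. What is the carbene here? It is `F[C:2][Cl:3]`, a carbon atom C2 that carries a fluorine atom and the chlorine atom Cl3 and has two bonds in all, with Si9 and H9 as the partners it takes on. And the hydrosilane? It is `CC(=O)c1ccc([SiH:9](C)C)cc1`, and its reacting atom is Si9, which holds H9, two methyl groups and a benzene ring. That ring carries an acetyl group at the position para to silicon. What do you find on the right? You find one molecule, `CC(=O)c1ccc([Si:9](C)(C)[C@@H:2](F)[Cl:3])cc1`, with the two partners joined through the new bond C2-Si9. Where is H9 now? It sits on C2. Count the bonds at C2 and you get two on the left and four on the right: fluorine, Cl3, Si9 and H9. Those four are all different, and the drawing gives C2 one definite configuration as a stereocentre. At Si9 the count is four on both sides, with C2 standing where H9 stood.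

For both reaction energies the reactant side's energy is taken off the product side's: a difference between the separate, relaxed molecules of the two sides; energies, geometries and harmonic frequencies alike come from B3LYP-D3(BJ)/def2-SVP, gas phase; throughout this class two molecules become one; 298.15 K, every species an ideal gas at 1 atm; the entropy term means minus the temperature times the entropy of the product side less that of the reactant side, so lost entropy shows as a plus. This step's reaction energy: -75.5 kcal/mol in electronic energy, -58.2 kcal/mol in free energy; the correction is +17.3 kcal/mol. One molecule is left where two moved and turned freely, their lost motion now vibration: the entropy term alone comes to +13.0 kcal/mol; the remaining +4.3 kcal/mol of the correction comes from zero-point energy and thermal enthalpy. Across all classes, over 30,148 computed steps in which two molecules become one (none larger than 28 non-hydrogen atoms), the corrections have +18.1 kcal/mol as their median, and four in five of them lie from +16.0 kcal/mol to +19.8 kcal/mol; for a similar step of a class not counted here the rule by the count of molecules says: add 18.1 kcal/mol to its electronic reaction energy; margin 2.1 kcal/mol. The margin is too narrow for some kinds of joining, though, whose correction is only about 15 kcal/mol. In this class by itself 41 steps are counted: a median correction of +16.6 kcal/mol, with four in five from +15.4 kcal/mol to +18.3 kcal/mol; this step lies inside that range. For a further step of the class: add 16.6 kcal/mol to its electronic reaction energy to obtain the one in free energy; margin 1.7 kcal/mol, and at least four in five of the counted corrections lie that near the median; it is the correction's spread that the margin measures: how accurate the reaction energy is at this level is another matter. On this step the rule by the count of molecules gives -57.4 kcal/mol against -58.2 kcal/mol computed: 0.8 kcal/mol apart, inside the count's margin of 2.1 kcal/mol. The class's rule yields -75.5 kcal/mol plus 16.6 kcal/mol, that is -58.9 kcal/mol, and leaves 0.7 kcal/mol to the computed -58.2 kcal/mol: inside the class's margin of 1.7 kcal/mol; the nearer estimate is the class's.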